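We start with the drawing on the board: `C[C:10]1=[CH:5][CH:2]=[C:3](C(F)(F)F)[CH2:6][CH2:7]1.N#C/[CH:11]=[CH:12]/C#N>>C[c:10]1[cH:5][cH:2][c:3](C(F)(F)F)[cH:6][cH:7]1.N#C[CH2:11][CH2:12]C#N`. The molecule on the left is a six-membered ring. Its two saturated ring carbons are C6 and C7, and each carries two hydrogens. C6 is bonded to C3, which bears the trifluoromethyl group, and C7 is bonded to C10, which bears the methyl group. The ring already holds two double bonds, one between C10 and C5 and one between C2 and C3. In the other molecule, C11 and C12 are joined by a double bond, and each carries one cyano group.

Reading across the arrow, H6-C6 and C7-H7 break, H6-C11 and H7-C12 form, and C11-C12 drops to a single bond. Around the ring, C6-C7 gains double-bond character, and the ring on the right has no saturated carbon left. As drawn, from left to right, this step is a transfer of two hydrogens from a dihydroarene to an alkene, drawn as one step.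

Now we ask about the barrier of this one saddle point. How high does it stand? Above what do we count it? And what becomes of the number when we keep the structures and change the method?

We need a convention before any energy: here the level is ωB97M-V/def2-TZVP//B3LYP-D3(BJ)/def2-SVP in the gas phase, energies are told in electronic energy and a barrier is measured from the separated molecules, save where something else is named. The calculation finds a barrier of 30.3 kcal/mol above the separated molecules, in electronic energy at ωB97M-V/def2-TZVP//B3LYP-D3(BJ)/def2-SVP in the gas phase.

The two molecules also form a complex at the reactant end of the path, and that minimum gives us a second place to start. From there, the same saddle point has a barrier of 36.5 kcal/mol above the complex of the two partners, in electronic energy at ωB97M-V/def2-TZVP//B3LYP-D3(BJ)/def2-SVP in the gas phase. How far apart do the two zeros lie? Counted from the complex of the two partners the barrier in electronic energy at B3LYP-D3(BJ)/def2-SVP in the gas phase is 9.2 kcal/mol higher than counted from the separated molecules. The depth of the complex is no sharp number here: in a double-zeta basis close partners borrow each other's basis functions, and that lowers both the complex and the transition state by a few kcal/mol against the separated molecules.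

Now we turn to the method behind the energy. Keeping the structures of the saddle point and of the minima on both sides as B3LYP-D3(BJ)/def2-SVP gave them, the barrier in electronic energy above the separated molecules in the gas phase is 19.4 kcal/mol at B3LYP-D3(BJ)/def2-SVP, 30.8 kcal/mol at B3LYP/6-31G(d), 26.6 kcal/mol at ωB97X-D/6-311+G(d,p) and 30.3 kcal/mol at ωB97M-V/def2-TZVP. Two of those entries can also be read as shifts. Set against B3LYP-D3(BJ)/def2-SVP, B3LYP/6-31G(d)//B3LYP-D3(BJ)/def2-SVP raises the barrier, counted from the separated molecules, by 11.4 kcal/mol; both barriers are in electronic energy in the gas phase. Set against B3LYP-D3(BJ)/def2-SVP, ωB97X-D/6-311+G(d,p)//B3LYP-D3(BJ)/def2-SVP raises the barrier, counted from the separated molecules, by 7.2 kcal/mol; both barriers are in electronic energy in the gas phase.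

Where does the step lead? The step has a reaction energy of -34.4 kcal/mol between the minima at the two ends of the path, in electronic energy at B3LYP-D3(BJ)/def2-SVP in the gas phase. The same path carries a reaction energy of -36.5 kcal/mol between the minima at the two ends of the path, in electronic energy at ωB97M-V/def2-TZVP//B3LYP-D3(BJ)/def2-SVP in the gas phase.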